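`N[C:6](O)=[O:9].N/[CH:8]=[CH:2]\N`

Two reactions are compared here, and as drawn they differ in one group. In both, the alkene `N/[CH:2]=[CH:8]\N` carries an amino group on each of C2 and C8, and it meets a partner whose carbon C6 bears a hydroxyl group and a double bond to O9. In the amino member that partner is `N[C:6](=[O:9])O`, with an amino group as the third substituent on C6. In the hydrogen member it is `[O:9]=[CH:6]O`, with a hydrogen in that position. The varied group stands directly on C6, an atom that gains a bond. C6-C2 forms, O9-C8 forms, and C2-C8 and C6-O9 each drop to a single bond, closing a ring of C6, O9, C8 and C2.

The forecaster reasoned that the alkene would supply the electrons and that C6 would act as the acceptor. It expected the amino nitrogen to donate its lone pair into the carbonyl, leaving C6 less positive and stiffer against pyramidalization. It also expected the approach of C2 to meet more resistance at the carbon bearing the amino group. The forecaster concluded that the hydrogen member would have the lower barrier and that the two effects would add up to a clear gap.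

The level is ωB97M-V/def2-TZVP//B3LYP-D3(BJ)/def2-SVP in the gas phase and the energies are given in electronic energy, unless something else is named; a barrier is counted from the complex of the two partners. On the direction of the change, the blind forecast that the hydrogen member would have the lower barrier holds: the barrier in electronic energy above the complex of the two partners at ωB97M-V/def2-TZVP//B3LYP-D3(BJ)/def2-SVP in the gas phase for the amino member, 51.2 kcal/mol, is higher than that for the hydrogen member, 45.9 kcal/mol. The blind forecast of 7.0 kcal/mol for the gap by which the hydrogen member would lie below the other, both barriers taken in electronic energy above the complex of the two partners at ωB97M-V/def2-TZVP//B3LYP-D3(BJ)/def2-SVP in the gas phase, came out 1.7 kcal/mol too large, which counts as a hit. Read from one member to the other, the barrier in electronic energy above the complex of the two partners at ωB97M-V/def2-TZVP//B3LYP-D3(BJ)/def2-SVP in the gas phase of the amino member lies 5.3 kcal/mol above that of the hydrogen member.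

Each transition state can now be taken bond by bond. The charges are IAO charges and the bond orders are of Wiberg's kind, in the IAO basis, at B3LYP-D3(BJ)/def2-SVP. At the transition state of the amino member, O9-C8 is less advanced than C6-C2, and at the transition state of the hydrogen member, C8-O9 is less advanced than C2-C6. For the evenness of the bond changes, the synchronicity at the transition state of the amino member, 0.24, is smaller than that at the transition state of the hydrogen member, 0.33. The varied group stands on C6, and the next thing to look at is that atom. There, the charge on C6 at the transition state of the amino member, 0.52 e, is more positive than that at the transition state of the hydrogen member, 0.34 e. By these charges, the forecaster's expectation that the amino group would leave C6 less positive does not hold at the transition state. At the alkene carbon C2 the calculation has -0.09 e on C2 at the transition state of the amino member and -0.11 e on C2 at the transition state of the hydrogen member. The two members are about the same in the mean share of their change in bond order that the two forming bonds have made, the charge on C8 and the charge on O9, all at the transition state. As for the place of the saddle point on the path, the transition state is central in both members.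

Where the step ends, the reaction energy in electronic energy between the minima at the two ends of the path at ωB97M-V/def2-TZVP//B3LYP-D3(BJ)/def2-SVP in the gas phase for the amino member, 23.4 kcal/mol, is higher than that for the hydrogen member, 13.7 kcal/mol. The calculation also holds a barrier of 51.7 kcal/mol in electronic energy above the complex of the two partners at B3LYP-D3(BJ)/def2-SVP in the gas phase for the hydrogen member. Beside it stands a barrier of 58.7 kcal/mol in electronic energy above the complex of the two partners at B3LYP-D3(BJ)/def2-SVP in the gas phase for the amino member.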